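In `C[N-:1][N+:5]#[C:6]C(F)(F)F.CCO[C:8]#[CH:4]>>CCO[c:8]1[n:1](C)[n:5][c:6](C(F)(F)F)[cH:4]1` the bonds to be made are C6-C4 and N1-C8, and the bonds to give up order are the triple bonds C6-N5 and C4-C8. The step drawn here, read from left to right, is a 1,3-dipolar cycloaddition of a nitrile imine to an alkyne.

The nitrile imine is `C[N-:1][N+:5]#[C:6]C(F)(F)F`. Its reacting chain runs N1, N5, C6. N1 carries the formal negative charge and a methyl group. N5 carries the formal positive charge and bears no substituent; it is bonded to N1 on one side and joined to C6 by a triple bond on the other. C6 carries a trifluoromethyl group.

The alkyne is `CCO[C:8]#[CH:4]`. Its two carbons are C8 and C4. C8 carries an ethoxy group, attached through the oxygen atom. C4 is the terminal carbon and carries one hydrogen.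

The two molecules join end to end. At the carbon end of the chain, C6-C4 forms, linking the carbon with the trifluoromethyl group to the carbon with the hydrogen. At the nitrogen end, N1-C8 forms, linking the nitrogen with the methyl group to the carbon with the ethoxy group. Nothing in the drawn structures breaks outright. With the product ring drawn in alternating bonds, C6-N5 drops to a double bond, and C4-C8 drops to a double bond as well. The formal charges on N1 and N5 are gone from the product.

The product is `CCO[c:8]1[n:1](C)[n:5][c:6](C(F)(F)F)[cH:4]1`. It has a five-membered ring, and going round it one meets N1, N5, C6, C4 and C8. The two nitrogens are neighbours. The methyl group stays on N1, and N5 still bears no substituent. The trifluoromethyl group stays on C6, the hydrogen on C4 and the ethoxy group on C8. C4 stands between the two substituted carbons, and C8 stands next to the nitrogen with the methyl group.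

At the saddle point the reacting atoms form a ring of five atoms. Counted from the complex of the two partners, the energies are electronic, at B3LYP-D3(BJ)/def2-SVP in the gas phase; how far a bond has come is measured by the share made of its change in Wiberg bond order from end to end of the path. The barrier comes to 7.5 kcal/mol, the reaction energy to -117.1 kcal/mol. At the saddle point C6-C4 measures 2.17 Å (bond order 0.27) and N1-C8 measures 3.19 Å (bond order 0.07). The 149 steps of its class, computed alike, have a median of 15% for how far the two forming bonds have come at the saddle point, and eight of ten lie between 13% and 17%; here it is 13% on the mean: this step lies at the lower edge of that span. Of these steps the half with a reaction energy of -107.9 kcal/mol or under has its saddle points at a median of 14%, the other half at 16%: in this class the two halves do not part clearly; this step is of the more downhill half. The 87 classes computed alike, cut in three by their median reaction energies: in the most downhill third (-107.9 kcal/mol to -31.5 kcal/mol) the classes' saddle points lie at a median of 27%, in the middle third at 39%, in the third at the uphill end (-9.5 kcal/mol to +39.7 kcal/mol) at 51%; this step's class, at -107.9 kcal/mol, is of the first third; for related steps textbooks know this direction, the more downhill the earlier the saddle point, as the Hammond postulate.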